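`COC(OC)c1cc[c:4](-[c:7]2[n:3][o:6][c:5](=O)[o:9]2)s1`

A: C4 is a carbon of the thiophene ring, bonded to the ring sulfur, and it carries C7 of a five-membered ring. The other carbon next to the sulfur carries the dimethoxymethyl group. The five-membered ring is made of C7, N3, O6, C5 and O9: C7 is flanked by N3 and O9, N3 is joined to O6, and C5, which holds the carbonyl oxygen, is bonded to O6 and O9.

B: And the step itself?

A: As drawn, it is `COC(OC)c1cc[c:4](-[c:7]2[n:3][o:6][c:5](=O)[o:9]2)s1>>COC(OC)c1cc[c:4]([N:3]=[C:7]=[O:9])s1.O=[C:5]=[O:6]`.

B: Which bonds have to change?

A: C4-N3 forms. C4-C7 breaks, N3-O6 breaks and C5-O9 breaks. C7-O9 rises to a double bond. O6-C5 rises to a double bond.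

B: Where does each atom end up?

A: C7 keeps N3 and O9, and the thiophene ring now hangs on N3, giving a chain from C4 through N3 and C7 to O9. The second product takes C5 with O6 and the carbonyl oxygen.

A: As drawn, from left to right, this step is a loss of carbon dioxide from a dioxazolone to an isocyanate (the Lossen type).

B: Where was the saddle point located?

A: The saddle point and the minima on both sides were optimised at B3LYP-D3(BJ)/def2-SVP, in gas phase. Every other level here is a single point on those structures.

B: The drawing tells us which bonds change, and two questions stay open. How high is the saddle point, and how far does the barrier differ from level to level?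

A: The convention comes before any number. What follows is electronic energy at B3LYP-D3(BJ)/def2-SVP in the gas phase, with each barrier counted from the reactant at its lowest located minimum, wherever nothing else is named.

B: Shifts before barriers, then. What about B3LYP/def2-SVP?

A: From B3LYP-D3(BJ)/def2-SVP to B3LYP/def2-SVP//B3LYP-D3(BJ)/def2-SVP the barrier, counted from the reactant at its lowest located minimum, moves by 0.4 kcal/mol: the two values count as about the same; both barriers are in electronic energy in the gas phase.

B: And PBE0-D3(BJ)/def2-TZVP?

A: From B3LYP-D3(BJ)/def2-SVP to PBE0-D3(BJ)/def2-TZVP//B3LYP-D3(BJ)/def2-SVP the barrier, counted from the reactant at its lowest located minimum, rises by 4.8 kcal/mol; both barriers are in electronic energy in the gas phase.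

B: Next, ωB97M-V/def2-TZVP?

A: From B3LYP-D3(BJ)/def2-SVP to ωB97M-V/def2-TZVP//B3LYP-D3(BJ)/def2-SVP the barrier, counted from the reactant at its lowest located minimum, rises by 3.5 kcal/mol; both barriers are in electronic energy in the gas phase.

B: That leaves ωB97X-D/def2-SVP.

A: From B3LYP-D3(BJ)/def2-SVP to ωB97X-D/def2-SVP//B3LYP-D3(BJ)/def2-SVP the barrier, counted from the reactant at its lowest located minimum, rises by 7.7 kcal/mol; both barriers are in electronic energy in the gas phase.

B: Now the barriers themselves, in that order.

A: Keeping the structures of the saddle point and of the minima on both sides as B3LYP-D3(BJ)/def2-SVP gave them, the barrier in electronic energy above the reactant at its lowest located minimum in the gas phase is 40.1 kcal/mol at B3LYP-D3(BJ)/def2-SVP, 40.5 kcal/mol at B3LYP/def2-SVP, 44.9 kcal/mol at PBE0-D3(BJ)/def2-TZVP, 43.6 kcal/mol at ωB97M-V/def2-TZVP and 47.8 kcal/mol at ωB97X-D/def2-SVP.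

B: What separates the two sides of the step, reactant and both products?

A: The calculation gives a reaction energy of -39.5 kcal/mol between the separate, relaxed molecules of the two sides, in electronic energy at B3LYP-D3(BJ)/def2-SVP in the gas phase.

B: And in the same order of levels as before?

A: Next comes a reaction energy of -43.0 kcal/mol between the separate, relaxed molecules of the two sides, in electronic energy at B3LYP/def2-SVP//B3LYP-D3(BJ)/def2-SVP in the gas phase. Beside it stands a reaction energy of -34.8 kcal/mol between the separate, relaxed molecules of the two sides, in electronic energy at PBE0-D3(BJ)/def2-TZVP//B3LYP-D3(BJ)/def2-SVP in the gas phase. Then comes a reaction energy of -35.9 kcal/mol between the separate, relaxed molecules of the two sides, in electronic energy at ωB97M-V/def2-TZVP//B3LYP-D3(BJ)/def2-SVP in the gas phase. The row closes with a reaction energy of -38.3 kcal/mol between the separate, relaxed molecules of the two sides, in electronic energy at ωB97X-D/def2-SVP//B3LYP-D3(BJ)/def2-SVP in the gas phase.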